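The forecaster could see the two drawn structures, the labels on the reacting atoms, the list of bonds that change and the method to be used; it could see no energy, no length and no bond order. The reactant is `C=[C:4]([C:7]#[C:9][NH2:6])[O:2]C`, in which the methoxy oxygen O2 sits on C4 and C4 carries the chain C7, C9 and the amino nitrogen N6. The product is `C=[C:4]=[C:7]([C-:9]=[NH2+:6])[O:2]C`. As drawn, C4-O2 breaks and O2-C7 forms, so the methoxy group moves from one carbon to its neighbour. The product is drawn with a formal negative charge on C9 and a formal positive charge on N6.

The forecaster pictured the oxygen passing over the C4-C7 bond in a bridged arrangement of three atoms. It reasoned that the oxygen would be partly bonded to both carbons at once. The forecaster judged the product to be a costly species in the gas phase, and it expected the saddle point to lie late for that reason. A late geometry should, it reasoned, have the new bond to oxygen already fairly short and the old one well stretched. The forecaster thought methoxy a poor migrating group, since the oxygen would have to give up a lone pair in order to bridge. That cost was expected to add to the barrier.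

The geometry comes first. In the optimised reactant the bond to be given up shows a C4-O2 distance of 1.37 Å at the reactant end of the path, and at the saddle point the same bond shows a C4-O2 distance of 1.96 Å at the transition state. The forecast of 1.95 Å for C4-O2 is 0.01 Å shorter than the calculated value and counts as a hit. The bond to be made ends as an O2-C7 distance of 1.38 Å at the product end of the path; on the way there the calculation finds an O2-C7 distance of 1.84 Å at the transition state. For this contact, the forecast of 1.55 Å for O2-C7 is 0.29 Å shorter than the calculated value.

How far each bond has come is a matter of bond orders, and here bond orders are Wiberg bond orders in the IAO basis and charges are IAO charges, at B3LYP-D3(BJ)/def2-SVP. The saddle point has a C4-O2 bond order of 0.34 at the transition state and an O2-C7 bond order of 0.41. Counted as progress, C4-O2 has made 74% of its change in bond order, whereas O2-C7 has made 39% of its change in bond order. The chain outside the ring of O2, C4 and C7 takes part as well, with a C7-C9 bond order of 1.75 and an N6-C9 bond order of 1.46. On average the two forming and breaking bonds stand at 57% of their change in bond order. On the placement of the saddle point along the path, the blind forecast that the transition state would be late does not hold: the saddle point is central.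

The height of the step remains. For the energies, the level is ωB97M-V/def2-TZVP//B3LYP-D3(BJ)/def2-SVP in the gas phase and the energies are given in electronic energy, unless something else is named; a barrier is counted from the minimum at the reactant end of the path. The two minima are separated by a reaction energy in electronic energy between the minima at the two ends of the path at ωB97M-V/def2-TZVP//B3LYP-D3(BJ)/def2-SVP in the gas phase that comes to 22.3 kcal/mol. The climb to the bridged structure is computed as a barrier of 80.3 kcal/mol in electronic energy above the minimum at the reactant end of the path at ωB97M-V/def2-TZVP//B3LYP-D3(BJ)/def2-SVP in the gas phase. Set against this number, the blind forecast of 48.0 kcal/mol for the barrier in electronic energy above the minimum at the reactant end of the path at ωB97M-V/def2-TZVP//B3LYP-D3(BJ)/def2-SVP in the gas phase lies 32.3 kcal/mol under the calculated value.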